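How high is the climb that stitches these two molecules into one ring? Let us put the step on the board and read it slowly: `Fc1ccc([N:4]=[N+:9]=[N-:8])cc1.c1ccc([N:7]=[C:1]=[S:3])cc1>>Fc1ccc(-[n:4]2[n:9][n:8]/[c:1](=[N:7]/c3ccccc3)[s:3]2)cc1`. As drawn, from left to right, this step is a 1,3-dipolar cycloaddition of an organic azide to an isothiocyanate. This way round at the carbon-sulfur double bond is one of several ways in which these two partners could add: at either double bond of the isothiocyanate group, and either way round at each; calculation alone does not settle which way such partners take in an experiment. On the left, partner A is `[N-:8]=[N+:9]=[N:4]c1ccc(F)cc1`, which bears N4, N8 and N9, and partner B is `[S:3]=[C:1]=[N:7]c1ccccc1`, which bears C1, S3 and N7.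

We start with the atoms. N4 is the azide nitrogen that carries the fluorinated aryl ring, N9 is the middle nitrogen, and N8 is the terminal one. In partner B, C1 stands between S3 and N7, and N7 carries the plain phenyl ring. The product on the right holds a five-membered ring. Going round it, we meet N4, N9, N8, C1 and S3, while N7 stays outside the ring, attached to C1. Two bonds form, N4-S3 and N8-C1. S3-C1 drops to a single bond, and so does N4-N9.

That leaves us with open questions. Does the path pass through any intermediate? How far has each new bond come at the saddle point? Which partner gives up electrons, and what does it cost to bend each one into shape?

On the first question, the path runs in one stage. The saddle point has a single imaginary frequency of 435i cm-1, and of the stretching of the two forming bonds in the imaginary mode, N8-C1 makes up 89%. Now the geometry: the optimised structure has 2.48 Å for N4-S3 and 1.86 Å for N8-C1 at the transition state. We write beside them N4-S3 at 1.75 Å at the product end of the path and N8-C1 at 1.40 Å.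

How far has each bond travelled? Here we need a definition: by bond order is meant the Wiberg bond order in the IAO basis, by charge the IAO charge, at B3LYP-D3(BJ)/def2-SVP. N4-S3 has made 31% of its change in bond order at the transition state, and N8-C1 has made 42% of its change in bond order. On average the two forming bonds stand at 37% of their change in bond order. This is an early transition state. Among the bonds the partners bring with them, the same structure carries S3-C1 with a bond order of 1.49 at the transition state and N9-N8 with a bond order of 2.02.

Where do the electrons go? Partner A has given up 0.14 e of charge at the transition state, and partner B has taken up 0.14 e of charge at the transition state.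

Next comes the price of bending, and with it our first energies, so we fix the terms on the board: the setting, unless another is named: free energy (harmonic, 1 M), ωB97M-V/def2-TZVP//B3LYP-D3(BJ)/def2-SVP, the gas phase; a barrier is measured from the separated molecules. The electronic distortion energy of partner A at B3LYP-D3(BJ)/def2-SVP in the gas phase, 20.3 kcal/mol, is smaller than that of partner B, 23.1 kcal/mol. Against that cost we set an electronic interaction energy of -13.6 kcal/mol between the two distorted partners at the transition state at B3LYP-D3(BJ)/def2-SVP in the gas phase.

How high is the climb, then? The calculation gives a barrier above the separated molecules, in free energy (harmonic, 1 M) at ωB97M-V/def2-TZVP//B3LYP-D3(BJ)/def2-SVP in the gas phase that comes to 46.2 kcal/mol. And where does the step end? Its far side comes with a reaction energy of 8.2 kcal/mol between the separate, relaxed molecules of the two sides, in free energy (harmonic, 1 M) at ωB97M-V/def2-TZVP//B3LYP-D3(BJ)/def2-SVP in the gas phase.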